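`COC(=O)[C@@:1]12[N:2]=[N:9][C@@H:6]([N:11]=[N:3]1)[C:10](C)=[C:7]2SC`

Notes to self: C1-N3 and N11-C6 are the two bonds to break in this step, `COC(=O)[C@@:1]12[N:2]=[N:9][C@@H:6]([N:11]=[N:3]1)[C:10](C)=[C:7]2SC>>COC(=O)[c:1]1[n:2][n:9][cH:6][c:10](C)[c:7]1SC.[N:11]#[N:3]`.

As drawn, from left to right, this step is a retro-Diels-Alder loss of dinitrogen from the bicyclic adduct of an azine and an alkyne.

The reactant is a single bicyclic molecule with C1 and C6 as its bridgeheads, both of them stereocentres as drawn. Three bridges of two atoms each span those bridgeheads: N2 and N9 joined by a double bond, N3 and N11 joined by a double bond, and C7 and C10 joined by a double bond. Breaking C1-N3 and N11-C6 cuts out the bridge of N3 and N11 as one unit. That unit is the second product, dinitrogen, a molecule of two atoms in which N3-N11, double in the reactant, is a triple bond. The other product is a monocyclic, unsaturated six-membered ring of C1, N2, N9, C6, C10 and C7, with its two nitrogens adjacent and the stereocentres gone. Every bond in the two products joins atoms already bonded in the reactant. In the ring, C1-N2, C1-C7, C6-N9 and C6-C10, single in the reactant, gain double-bond character. N9-N2 and C7-C10, double in the reactant, lose double-bond character. As for the groups at these atoms, the methyl ester group sits on C1, a hydrogen on C6, the methylthio group on C7 and a methyl group on C10.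

A reaction energy here is the product side's energy less the reactant side's, taken between the separate, relaxed molecules of the two sides; in this class one molecule becomes two; a single level serves throughout, B3LYP-D3(BJ)/def2-SVP in the gas phase, for geometries and harmonic frequencies too.

This step's reaction energy is -58.7 kcal/mol in electronic energy and -60.8 kcal/mol with zero-point energy: a correction of -2.1 kcal/mol.

The correction is a change in zero-point energy, the energy that every vibration keeps even at absolute zero: one molecule ends as two, so some vibrations have turned into free motion, and the product side holds less zero-point energy.

Taking every class together, over 8,900 computed steps in which one molecule becomes two, none larger than 27 non-hydrogen atoms, the median of the corrections is -3.7 kcal/mol and four in five fall between -5.0 kcal/mol and -2.4 kcal/mol; so the rule by the count of molecules reads, for a step of no known class: its electronic reaction energy less 3.7 kcal/mol, with 1.3 kcal/mol as the margin.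

For the 54 steps counted in this class alone the correction has a median of -2.4 kcal/mol and spans -2.5 kcal/mol to -2.2 kcal/mol in four cases of five; this step's own correction lies over that range.

For a further step of the class: take 2.4 kcal/mol off its electronic reaction energy to obtain the one with zero-point energy; margin 0.2 kcal/mol, and at least four in five of the counted corrections lie that near the median; both margins are on the correction between the two kinds of energy, neither on the level's own error.

Worked on this step, the rule by the count of molecules gives -62.4 kcal/mol; the calculation has -60.8 kcal/mol; the two lie 1.6 kcal/mol apart, outside the count's margin of 1.3 kcal/mol.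

The class's rule on this step: -58.7 kcal/mol less 2.4 kcal/mol gives -61.1 kcal/mol, which lies 0.3 kcal/mol from the computed -60.8 kcal/mol, outside the class's margin of 0.2 kcal/mol; on this step the class's rule is the closer of the two.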